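Picture the forecaster looking at the two reactants, `[NH:5]=[CH2:8]` and `[H]/N=C(/C)[C:2](C)([NH2:1])[NH2:9]`. The forecaster thought at once of a six-membered group transfer. Before we hear the rest, read the drawings yourself. C2 carries two amino nitrogens, N1 and N9, and N9 bears H9. In the products, `[H]/N=C(C)\[C:2](C)=[N:9]\[H]` and `[CH3:8][NH:5][NH2:1]`, N1 is bonded to N5 and the former H9 is bonded to C8. So N5-N1 forms and C8-H9 forms, while N1-C2 breaks and H9-N9 breaks. C2-N9 rises to a double bond, and C8-N5 drops to a single bond. The reacting atoms make a ring of six atoms at the transition state.

What did the forecaster make of this? The forecaster reasoned that the polarity was mismatched, with the amino group having to arrive at the nitrogen of the imine. It reasoned that H9 would behave like a hydride or a hydrogen atom in going to carbon. Joining two nitrogens that both carry lone pairs was expected to be costly. The forecaster argued that breaking N1-C2 would give back little until the new double bond at C2 had developed. The barrier was therefore expected to be high, of the kind the forecaster thought usual for forced exchanges that join heteroatoms.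

And the geometry? The forecaster pictured the amino group sitting between C2 and N5, and it expected a long N5-N1 contact there. The hydrogen transfer should be moderately advanced, in the forecaster's view, with H9-N9 stretched beyond its normal length. The forecaster judged the step to cost energy and the heavy atoms to be moving, and it concluded that the transition state would be late.

Bond orders (Wiberg, IAO basis) and IAO charges are ours, at B3LYP-D3(BJ)/def2-SVP on the geometries of the RGD1 data set. The saddle point and the energies are that set's own: electronic energies at B3LYP-D3/TZVP in the gas phase, each side as the set optimised it, each molecule on its own. The set assigned the saddle point to this reaction with a trained classifier, and it reports no path followed from it at a DFT level.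

Now look at the ring, bond by bond. Where does the amino nitrogen sit? The optimised saddle point has N5-N1 measuring 1.74 Å at the transition state, with N1-C2 measuring 1.59 Å. On that new nitrogen-nitrogen distance: the forecast of 1.95 Å for N5-N1 came out 0.21 Å too long. The bond orders belong here too: the bond order of N1-C2 at the transition state, 0.78, is larger than that of H9-N9, 0.39.

Where is the hydrogen? The calculation finds H9-N9 measuring 1.41 Å at the transition state and C8-H9 measuring 1.30 Å. The forecast of 1.30 Å for H9-N9 came out 0.11 Å too short, which counts as a hit.

How far has each bond come? For the two forming bonds, N5-N1 has made 67% of its change in bond order, and C8-H9 has made 55% of its change in bond order. For the two breaking bonds, H9-N9 has made 58% of its change in bond order, and N1-C2 has made 21% of its change in bond order. You can set the hydrogen's two bonds side by side: at the transition state, H9-N9 and C8-H9 are about equally far along. The bond from C2 to the amino group stands apart: at the transition state, N1-C2 is less advanced than N5-N1. The two bonds that only change their order show a bond order of 1.18 for C2-N9 at the transition state and a bond order of 1.20 for C8-N5. One figure gathers the four: on average the four forming and breaking bonds stand at 50% of their change in bond order. As for the look of the transition state, the blind forecast that the transition state would be late does not hold: the saddle point is central.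

That leaves the energies. What does the exchange cost between the two sides? The data set has a reaction energy that comes to 17.0 kcal/mol. For the way back you get a reverse barrier above the separate products that comes to 58.6 kcal/mol. And how high is the saddle point in the forward direction? The answer is a barrier of 75.6 kcal/mol above the separate reactants. Set against that number, the blind forecast of 75.0 kcal/mol for the barrier came out 0.6 kcal/mol too low, which counts as a hit.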